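Question: which bonds change in the step `C[C:1]#[N+:8][N-:5][C:7](c1ccccc1F)=[CH2:4]>>C[C:1]1=[N:8][N:5]=[C:7](c2ccccc2F)[CH2:4]1`, how high is its barrier, and what is to be allowed for on a next step of its class?

C1 carries a methyl group and stands at one end of the reacting chain, joined to N8 by a triple bond. N8 bears a formal positive charge, and its neighbour N5 bears a formal negative charge. N5 is joined by a single bond to C7. C7 carries an aryl group, a phenyl ring with fluorine on its ortho carbon, and is joined to C4 by a double bond. C4, a methylene end with two hydrogens, is the other terminus of the chain C1, N8, N5, C7, C4. The step drawn here, read from left to right, is a 1,5-electrocyclisation of an N-vinyl nitrile imine.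

The reactant is thus an open chain with a triple bond at one end, a double bond at the other, and a pair of opposite formal charges between them. The two chain ends become bonded: C1-C4 is the new bond, and it is the one bond that forms in this step. No bond breaks as drawn. N5-C7 rises to a double bond. C7-C4 drops to a single bond. C1-N8 is triple in the reactant and double in the product. The methyl group, the aryl ring and its fluorine stand outside the bonds that change, and no hydrogen moves. The product carries no formal charges and holds a new five-membered ring of three carbons and two nitrogens. In that ring, C4 is a methylene between C1 and C7, C1 bears the methyl group and C7 bears the aryl group.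

On geometries from B3LYP-D3(BJ)/def2-SVP throughout: electronic energies in the gas phase, with barriers from the reactant at its lowest located minimum. This step's barrier is 21.0 kcal/mol at B3LYP/def2-SVP and 19.7 kcal/mol at B3LYP-D3(BJ)/def2-SVP: it moves by -1.3 kcal/mol. That move has a median of -1.5 kcal/mol in its class (100 steps computed alike) and runs from -2.0 kcal/mol to -0.7 kcal/mol in eight of ten: this step lies inside that span. What to allow for on a next step of this class computed alike: 0.8 kcal/mol around the barrier at B3LYP/def2-SVP with the class's median added, as in eight of ten or more of these steps. For this step the sum is 19.5 kcal/mol and the barrier at B3LYP-D3(BJ)/def2-SVP 19.7 kcal/mol: 0.2 kcal/mol apart, within the allowance; taken as it is, the barrier at B3LYP/def2-SVP misses that at B3LYP-D3(BJ)/def2-SVP by 1.3 kcal/mol; this step is one of the 100 steps counted.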